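`[H]/N=[C:4](\[CH:5]=C)[CH:2](O)[CH:8]=O`

Four carbon atoms make up the ring in which everything happens here: C2, C4, C5 and C8. The starting molecule is `[H]/N=[C:4](\[CH:5]=C)[CH:2](O)[CH:8]=O`. In it C4 is the imine carbon, C5 is the inner carbon of the vinyl group that C4 carries, C2 is the carbon with the hydroxyl group, and C8 is the aldehyde carbon attached to C2. The chain C5, C4, C2, C8 is already there as drawn; what the ring still needs is a link between its two ends.

The products are `N=[C:4]=[CH:2]O` and `C=[CH:5][CH:8]=O`. Reading them against the reactant gives the list of changes. C8-C5 forms. C2-C8 breaks. C4-C5 breaks. C2-C4, a single bond in the reactant, rises to a double bond in the first product. In effect the vinyl group and the aldehyde group leave their carbons and end up joined to each other.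

A drawing settles none of what a sceptic wants to know. How high does the energy go? Where on the way does the top lie? Do the two breaking bonds give way at one moment, or one and then the other?

Two conventions have to be fixed. On energies: what follows is electronic energy at B3LYP-D3(BJ)/def2-SVP in the gas phase wherever nothing else is named, with each barrier counted from the minimum at the reactant end of the path. On bonding: by bond order is meant the Wiberg bond order in the IAO basis, by charge the IAO charge.

The place to look is the top of the path, and the thing to look at there is the state of each of the three ring bonds that form or break. 39% into the stretch of the path in which the bonds change, the electronic energy at B3LYP-D3(BJ)/def2-SVP in the gas phase stands at 74.3 kcal/mol above the minimum at the reactant end of the path; C8-C5 is 1.66 Å long (bond order 0.76), C2-C8 is 1.58 Å long (0.86), C4-C5 is 1.95 Å long (0.43). That this point is indeed the top is stated by the calculation itself: the transition state comes at 39% of the stretch of the path in which the bonds change.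

How much weight can the height bear? The path's own value is a barrier of 74.3 kcal/mol in electronic energy above the minimum at the reactant end of the path at B3LYP-D3(BJ)/def2-SVP in the gas phase. A second functional with a wider basis on the same geometry yields a barrier of 77.7 kcal/mol in electronic energy above the minimum at the reactant end of the path at ωB97M-V/def2-TZVP//B3LYP-D3(BJ)/def2-SVP in the gas phase.

Now the question of sequence, which needs a statement over the whole path and cannot rest on one point alone. For the new bond and the bond to the aldehyde carbon, along the path C2-C8 lags behind C8-C5. For the two breaking bonds, along the path C4-C5 changes before C2-C8.

What remains to be checked is the product end: do the two fragments still hold on to each other there, and where does the energy stand? 99% into the stretch of the path in which the bonds change, the electronic energy at B3LYP-D3(BJ)/def2-SVP in the gas phase stands at 37.1 kcal/mol above the minimum at the reactant end of the path; C8-C5 is 1.48 Å long (bond order 1.05), C2-C8 is 2.30 Å long (0.14), C4-C5 is 2.75 Å long (0.01).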